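The forecaster thought of silicon first, as an atom that could expand its coordination. I write the drawing down: `Cc1ccc([SiH2:5][N:4](C)[C:9](C)=[O:7])cc1>>Cc1ccc([SiH2:5][O:7]/[C:9](C)=[N:4]/C)cc1`. As drawn, from left to right, this step is a 1,3-shift of a silyl group from nitrogen to oxygen.

I read the left side atom by atom. Si5 carries two hydrogens, a tolyl ring and N4. N4 also carries a methyl group and C9. C9 carries a methyl group and a double bond to O7. Now the right side. Si5 keeps its ring and its two hydrogens, and its fourth partner here is O7. N4 still carries its methyl group. So Si5-N4 breaks and Si5-O7 forms. N4-C9 rises to a double bond. C9-O7 drops to a single bond. That settles the bookkeeping, and I move on.

Next I follow the forecaster's reasoning. The forecaster pictured silicon bonded to N4 and O7 at once. It reasoned that the nitrogen lone pair would push into N4-C9 and that an oxygen lone pair would attack silicon. It pictured silicon close to trigonal bipyramidal with both of those atoms apical, a mistaken placement, since N4 and O7 are both bonded to C9 and cannot lie on opposite sides of silicon. The forecaster expected both silicon bonds to be stretched roughly symmetrically. Si5-N4 was expected to be slightly the longer of the two. The forecaster argued that forming the imine would partly repay the lost amide delocalization, so the step should be close to thermoneutral. It concluded that the transition state should lie near the middle of the path. The forecaster assumed that the tolyl ring would raise the cost slightly. It judged that the two hydrogens would keep silicon accessible. It reasoned that pentacoordinate silicon would set the price of the shift, and it guessed a figure for the barrier on those terms.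

Now I turn to the calculation and begin with geometry. It locates a saddle point with a single imaginary frequency of 214i cm-1. I want to know what that motion does to the two silicon bonds. Si5-O7 makes up 46% of the stretching of the two forming and breaking bonds in the imaginary mode, and Si5-N4 makes up 54% of the stretching of the two forming and breaking bonds in the imaginary mode.

I take the bond that breaks. The starting structure has Si5-N4 at 1.80 Å at the reactant end of the path. The saddle point has Si5-N4 at 2.04 Å at the transition state. The forecast of 2.05 Å for Si5-N4 came out 0.01 Å too long, which counts as a hit.

I take the bond that forms, and I look at the far end of the path for its reference. The path ends with Si5-O7 at 1.72 Å at the product end of the path. The optimised saddle point holds Si5-O7 at 1.91 Å at the transition state. The forecast of 2.00 Å for Si5-O7 came out 0.09 Å too long, which counts as a hit.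

Lengths are done. I turn to how far the bonds have come, and I fix the yardstick: by bond order is meant the Wiberg bond order in the IAO basis, by charge the IAO charge, at B3LYP-D3(BJ)/def2-SVP. The two silicon bonds show a bond order of 0.46 for Si5-O7 at the transition state and a bond order of 0.44 for Si5-N4. The two bonds around the central carbon show a bond order of 1.56 for N4-C9 and a bond order of 1.26 for C9-O7. I convert the silicon bonds into progress. Si5-O7 has covered 62% of the way to its product bond order. Si5-N4 has covered 48% of the way to its product bond order. On average the two forming and breaking bonds stand at 55% of their change in bond order. The blind forecast that the transition state would be central holds: this is a central transition state.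

I check the charges atom by atom. For silicon I set Si5 with a charge of 0.88 e at the reactant end of the path beside Si5 with a charge of 0.92 e at the transition state. For nitrogen the pair is N4 with a charge of -0.43 e at the reactant end of the path and N4 with a charge of -0.34 e at the transition state. For oxygen the pair is O7 with a charge of -0.49 e at the reactant end of the path and O7 with a charge of -0.54 e at the transition state.

The energies remain, and I fix their convention: unless something else is named, barriers are counted from the minimum at the reactant end of the path and given in free energy (low modes after Grimme, 1 atm), in the gas phase, at ωB97M-V/def2-TZVP//B3LYP-D3(BJ)/def2-SVP. I take the two ends of the path, and the step comes with a reaction energy that comes to 3.3 kcal/mol in free energy (low modes after Grimme, 1 atm) between the minima at the two ends of the path at ωB97M-V/def2-TZVP//B3LYP-D3(BJ)/def2-SVP in the gas phase. At this level the step is more uphill than the forecaster's guess of close to thermoneutral. The climb to the saddle point comes out as a barrier of 11.0 kcal/mol in free energy (low modes after Grimme, 1 atm) above the minimum at the reactant end of the path at ωB97M-V/def2-TZVP//B3LYP-D3(BJ)/def2-SVP in the gas phase. The blind forecast of 23.0 kcal/mol for the barrier in free energy (low modes after Grimme, 1 atm) above the minimum at the reactant end of the path at ωB97M-V/def2-TZVP//B3LYP-D3(BJ)/def2-SVP in the gas phase came out 12.0 kcal/mol too high.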